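The groups at the reacting atoms can be read from the drawing of the reaction `C[C:6]#[N+:10][N-:7][C:3](c1c(F)c(F)c(F)c(F)c1F)=[C:2](C)[CH3:5]>>C/[CH:6]=[N:10]/[N:7]=[C:3](/c1c(F)c(F)c(F)c(F)c1F)[C:2](C)=[CH2:5]`: the nitrile carbon C6 carries a methyl group, the far vinyl carbon C2 carries two methyl groups, one of them built on C5 and holding H5, and the near vinyl carbon C3 carries a pentafluorophenyl group.

As drawn, from left to right, this step is a [1,6] shift of hydrogen from a methyl group, cis to the dipole on the far carbon of the vinyl group, to the nitrile carbon of an N-vinyl nitrile imine, giving an azine.

This shift is one of two rival steps of this nitrile imine, and this calculation does not show it to beat the other, ring closure to a 4H-pyrazole.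

The reactant is a nitrile imine with a formal positive charge on N10 and a formal negative charge on N7, and N7 is bonded to C3 of the vinyl group. The product is an azine with no formal charges, and it ends at C5 in a methylene end. One bond forms and one breaks: H5-C6 is new on the product side, and H5-C5 is gone. These two bonds lie at the opposite ends of the six-atom chain C5, C2, C3, N7, N10, C6. C6 has no hydrogen in the reactant and bears the former H5 in the product, while C5 has three hydrogens in the reactant and two in the product. The remaining changes of the drawing are changes of bond order along that chain. The triple bond N10-C6 becomes a double bond. C3-N7 rises to a double bond. C2-C3 drops to a single bond. C5-C2 rises to a double bond.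

Throughout this class one molecule becomes another; the two reaction energies told here are taken between the reactant and the product, each at its lowest located minimum, as the product side's energy less the reactant side's; energies, geometries and harmonic frequencies alike come from B3LYP-D3(BJ)/def2-SVP, gas phase. This step's reaction energy is -16.1 kcal/mol in electronic energy and -15.7 kcal/mol with zero-point energy: a correction of +0.4 kcal/mol. The correction is a change in zero-point energy, the energy that every vibration keeps even at absolute zero: as many molecules leave as entered, and what changes is how stiff the vibrations are. Whatever the class, over 17,607 computed steps in which one molecule becomes another, the largest with 26 non-hydrogen atoms, the corrections centre on a median of 0.0 kcal/mol, with four in five between -0.9 kcal/mol and +1.9 kcal/mol; for any such step of a class not counted here the rule by the count of molecules lets the electronic reaction energy stand as the estimate; margin 1.9 kcal/mol. Narrowed to this class (99 counted steps) the median correction is +0.7 kcal/mol and four in five fall between +0.3 kcal/mol and +1.0 kcal/mol; the step told here stands inside that range. With the class known, add 0.7 kcal/mol to a further step's electronic reaction energy to get the one with zero-point energy, with a margin of 0.4 kcal/mol, that range's farthest reach from its median, which covers at least four in five of the counted steps; it is the correction's spread that the margin measures: how accurate the reaction energy is at this level is another matter; the class's margin, 0.4 kcal/mol, is more than half of its median correction's 0.7 kcal/mol: the class's rule tells the sign of the correction rather than its size. On this step the rule by the count of molecules adds nothing: -16.1 kcal/mol against -15.7 kcal/mol computed, 0.4 kcal/mol apart, inside the count's margin of 1.9 kcal/mol. The class's rule on this step: -16.1 kcal/mol plus 0.7 kcal/mol gives -15.4 kcal/mol, which lies 0.3 kcal/mol from the computed -15.7 kcal/mol, inside the class's margin of 0.4 kcal/mol; of the two the class's rule lands nearer. On the same geometries the more reliable ωB97M-V/def2-TZVP gives this step an electronic reaction energy of -23.1 kcal/mol.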